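Question: for the fragmentation `C=[C:3]([CH:2]=O)[CH:9](O)[NH2:7]>>C=[C:3]=[CH:9]O.O=[CH:2][NH2:7]`, how high is the barrier, how long are the changing bonds at the transition state, and where on the path does that transition state lie?

The forecaster could see the drawn structures, the list of bonds that change, the level and the medium; it could see no number of the calculation. The structures say the following. In `C=[C:3]([CH:2]=O)[CH:9](O)[NH2:7]`, C3 carries a methylene group, the aldehyde carbon C2 and the carbon C9, and C9 in turn carries a hydroxyl group and the amino nitrogen N7. In the products, N7 sits on C2 in `O=[CH:2][NH2:7]`, and C3 and C9 remain in `C=[C:3]=[CH:9]O`. N7-C2 forms. C3-C2 breaks, and C9-N7 breaks. C9-C3 rises to a double bond. The atoms N7, C9, C3 and C2 close a ring of four atoms at the transition state.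

From this the forecaster reasoned as follows. It reasoned that a four-centre cleavage of two sigma bonds should be costly. The forecaster thought that the hydroxyl and amino groups could steady positive character growing on C9 (mistakenly for the amino group, which is leaving C9; of the two, only the hydroxyl can), and that the carbonyl oxygen could take up negative charge as the nitrogen comes in. A polar transition state was expected to bring the cost down somewhat, yet the barrier was still expected to be high. The forecaster judged the cumulated enol product to be less stable than the conjugated reactant, so it expected an uphill step with the transition state shifted toward the products. It also held that the addition of the amine to the carbonyl would run ahead of the carbon-carbon cleavage. The forecaster therefore expected a short N7-C2 contact and a strongly stretched C9-N7 bond at the saddle point.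

Now the calculation, geometry before energy. The starting minimum has C9-N7 at 1.45 Å at the reactant end of the path and C3-C2 at 1.49 Å. The calculation gives, at the saddle point, lengths of 1.54 Å for N7-C2 and 1.62 Å for C3-C2 and 2.20 Å for C9-N7 at the transition state. The new bond ends as N7-C2 at 1.36 Å at the product end of the path. The saddle point has a single imaginary frequency of 308i cm-1, and within that mode C9-N7 makes up 86% of the stretching of the three forming and breaking bonds in the imaginary mode.

How far has each bond changed there? On definitions, bond orders are Wiberg bond orders in the IAO basis and charges are IAO charges, at B3LYP-D3(BJ)/def2-SVP. The calculation finds N7-C2 with a bond order of 0.83 at the transition state and C9-N7 with a bond order of 0.32. C3-C2 has covered 25% of the way to its product bond order. As for the sequence, along the path N7-C2 changes before C3-C2, and along the path C3-C2 lags behind C9-N7. Over the whole set, on average the three forming and breaking bonds stand at 54% of their change in bond order at the transition state. On the form of the path, the path runs in one stage.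

The charges on the two ends of the stretched bond come next. The calculation gives C9 with a charge of 0.22 e at the transition state and N7 with a charge of -0.52 e.

Then the energies, with one convention for them: unless something else is named, an energy here is an electronic energy at M06-2X/def2-TZVP on geometries from B3LYP-D3(BJ)/def2-SVP in the gas phase, and a barrier is counted from the minimum at the reactant end of the path. The calculation gives a 64.5 kcal/mol barrier in electronic energy above the minimum at the reactant end of the path at M06-2X/def2-TZVP//B3LYP-D3(BJ)/def2-SVP in the gas phase. Across the step it gives a reaction energy of 15.9 kcal/mol in electronic energy between the minima at the two ends of the path at M06-2X/def2-TZVP//B3LYP-D3(BJ)/def2-SVP in the gas phase.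

The verdicts, item by item. On the height of the climb, the blind forecast of 52.0 kcal/mol for the barrier in electronic energy above the minimum at the reactant end of the path at M06-2X/def2-TZVP//B3LYP-D3(BJ)/def2-SVP in the gas phase came out 12.5 kcal/mol too low. On the new bond, the blind forecast of 1.60 Å for N7-C2 at the transition state came out 0.06 Å too long, which counts as a hit. On the bond from C9 to nitrogen, the forecast of 2.05 Å for C9-N7 came out 0.15 Å too short, which counts as a hit. On the place of the saddle point along the path, the blind forecast that the transition state would be late does not hold: this is a central transition state.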